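Start with the groups on and next to the reacting atoms in this step: `CO[C:8](=[CH2:9])[CH2:4][O:1][C:2]#[N:5]>>CO[C:8]([CH2:9][N:5]=[C:2]=[O:1])=[CH2:4]`. The step drawn here, read from left to right, is a [3,3]-sigmatropic rearrangement of an allylic cyanate or thiocyanate to an isocyanate or isothiocyanate.

What is the reactant? It is one open chain, `CO[C:8](=[CH2:9])[CH2:4][O:1][C:2]#[N:5]`. C8 carries a methoxy group, and it stands in a double bond to C9, a methylene end with two hydrogens. C8 also bears C4, another methylene carbon, and C4 is joined to O1. O1 is joined in turn to C2, and C2 holds a triple bond to N5: the cyano group sits on oxygen. Neither O1, C2 nor N5 bears a hydrogen. So you have two methylene carbons on C8, and they differ in one way: C9 is the doubly bonded one, and C4 is the one that bears oxygen. The methoxy group stands on C8 on both sides of the arrow, and none of its bonds changes.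

Which bonds change? One bond forms, N5-C9. One bond breaks, O1-C4. What about the other four? C2-O1 rises to a double bond, and C4-C8 rises to a double bond. N5-C2 drops to a double bond, and C8-C9 drops to a single bond. At the saddle point the reacting atoms form a ring of six atoms: C4, O1, C2, N5, C9 and C8.

And what is new in the product, `CO[C:8]([CH2:9][N:5]=[C:2]=[O:1])=[CH2:4]`? C9 now bears N5, C2 holds a double bond to each of N5 and O1, and the methylene end on C8 is now C4.

Barriers from the reactant at its lowest located minimum, in electronic energy, in the gas phase, on geometries optimised at B3LYP-D3(BJ)/def2-SVP. -2.6 kcal/mol: by so much this step's barrier moves from M06-2X/def2-TZVP, 26.5 kcal/mol, to ωB97M-V/def2-TZVP, 23.9 kcal/mol. Among the 165 steps of its class computed alike the median move is -2.2 kcal/mol; between -2.8 kcal/mol and -1.1 kcal/mol lie eight of ten: this step lies inside that span. For a next step of this class computed alike: add the class's median to the barrier at M06-2X/def2-TZVP and allow for 1.1 kcal/mol: in eight of ten or more of these steps the sum lay that near the barrier at ωB97M-V/def2-TZVP. This step's own sum, 24.3 kcal/mol, misses its barrier at ωB97M-V/def2-TZVP by 0.4 kcal/mol: within the allowance; without the median added the miss is 2.6 kcal/mol; this step is itself among the 165 steps counted.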